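As drawn, the reaction `FC(F)(F)[C:1]#[N+:3][S-:6].COC(=O)[C:9]#[C:4]C(F)(F)F>>COC(=O)[c:9]1[s:6][n:3][c:1](C(F)(F)F)[c:4]1C(F)(F)F` has a trifluoromethyl group on C1, a second trifluoromethyl group on C4 and a methyl ester group on C9, each attached directly to the reacting carbon that carries its label. The step drawn here, read from left to right, is a 1,3-dipolar cycloaddition of a nitrile sulfide to an alkyne. The nitrile sulfide, `FC(F)(F)[C:1]#[N+:3][S-:6]`, has a reacting part of three atoms in a chain: C1 is joined by a triple bond to N3, N3 bears a formal positive charge, and S6, at the end of the chain, bears a formal negative charge. The alkyne, `COC(=O)[C:9]#[C:4]C(F)(F)F`, has no hydrogen on either end of its triple bond: the trifluoromethyl group stands on C4, and C9 is attached to the carbonyl carbon of the ester group, whose single-bonded oxygen carries the methyl group. The product, `COC(=O)[c:9]1[s:6][n:3][c:1](C(F)(F)F)[c:4]1C(F)(F)F`, is a five-membered ring of three carbons, one nitrogen and one sulfur, with a formal charge on none of its atoms. Two bonds are new on this side. C1-C4 forms between the nitrile carbon and the alkyne carbon bearing the trifluoromethyl group, and the two trifluoromethyl groups stand on neighbouring ring carbons. S6-C9 forms between the terminal sulfur and the alkyne carbon bearing the ester group, and the ester group stands on the ring carbon bonded to sulfur. The two triple bonds of the left side are gone: C1-N3 and C4-C9 are ring bonds in the product, and no atom leaves either molecule. The comparison is of electronic energies in the gas phase; both levels are run on one set of geometries, from B3LYP-D3(BJ)/def2-SVP; reaction energies are differences between the separate, relaxed molecules of the two sides. This step's reaction energy reads -93.5 kcal/mol at B3LYP-D3(BJ)/def2-SVP and -101.2 kcal/mol at ωB97M-V/def2-TZVP; that is a shift of -7.7 kcal/mol. In this class, with 396 steps counted, the same change of level shifts the reaction energy by -6.5 kcal/mol in the median, by -8.3 kcal/mol to -4.7 kcal/mol in eight of ten; among those counted, this step lies inside that span. For a further step of this class, the reaction energy at ωB97M-V/def2-TZVP is estimated as the one at B3LYP-D3(BJ)/def2-SVP less 6.5 kcal/mol, allowing 1.8 kcal/mol, that span's farthest reach from its median; such a margin covers the move from one level to the other and says nothing of the error left at the second. On this step: -93.5 kcal/mol less 6.5 kcal/mol gives -100.0 kcal/mol; the value computed at ωB97M-V/def2-TZVP is -101.2 kcal/mol; the two values lie 1.2 kcal/mol apart, inside the margin.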